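In `C[SiH2:6][CH2:5]/[CH:1]=[CH:7]/c1ccc(F)cc1>>C[SiH2:6][C@H:7](c1ccc(F)cc1)[CH:1]=[CH2:5]`, Si6-C7 forms and Si6-C5 breaks: the silicon atom passes from the methylene carbon C5 to C7, the carbon that carries the ring. Along the way C5-C1 rises to a double bond and C1-C7 drops to a single bond. The second member, `C[SiH2:6][CH2:5]/[CH:1]=[CH:7]/c1ccccn1>>C[SiH2:6][C@H:7](c1ccccn1)[CH:1]=[CH2:5]`, makes and breaks the same bonds; the one change is the ring on C7, where 4-fluorophenyl gives way to 2-pyridyl. C7 is the atom that gains the bond to silicon, so the varied group sits directly on a reacting atom. In the 2-pyridyl member a ring nitrogen stands next to the ring carbon bonded to C7; in the 4-fluorophenyl member the fluorine stands on the ring atom opposite that carbon. Does this exchange alter the barrier? How do the new bond and the old bond share the transition state in each member? Where does each step end?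

The barrier comes next. Energies are given in electronic energy at ωB97M-V/def2-TZVP//B3LYP-D3(BJ)/def2-SVP in the gas phase, unless something else is named, and a barrier is counted from the reactant at its lowest located minimum. Across the pair, from the 4-fluorophenyl member to the 2-pyridyl member the barrier in electronic energy above the reactant at its lowest located minimum at ωB97M-V/def2-TZVP//B3LYP-D3(BJ)/def2-SVP in the gas phase goes down by 3.4 kcal/mol, from 47.1 kcal/mol to 43.7 kcal/mol.

The transition states are the next place to look, and the bond at the varied carbon is the one to ask about: how far has Si6-C7 come in each member, set against Si6-C5? By bond order is meant the Wiberg bond order in the IAO basis, at B3LYP-D3(BJ)/def2-SVP. In the calculation, at the transition state of the 4-fluorophenyl member, Si6-C5 is further along than Si6-C7, and at the transition state of the 2-pyridyl member, Si6-C5 is further along than Si6-C7. The distances give a second view of the same two bonds. In the optimised structures, Si6-C5 at the transition state of the 4-fluorophenyl member, 2.43 Å, is longer than Si6-C7, 2.36 Å, and Si6-C7 at the transition state of the 2-pyridyl member, 2.38 Å, is shorter than Si6-C5, 2.42 Å. Set side by side, the two members are about the same in the Si6-C7 distance, the Si6-C5 distance, the share of its change in bond order that Si6-C7 has made and the share of its change in bond order that Si6-C5 has made, all at the transition state. Where does the saddle point stand on the path? The transition state is central in both members.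

The step ends at `[CH2:5]=[CH:1][C@H:7]([SiH2:6]C)c1ccc(F)cc1` and `[CH2:5]=[CH:1][C@H:7]([SiH2:6]C)c1ccccn1`, with silicon on C7 and a terminal double bond between C5 and C1. For these end points, the reaction energy in electronic energy between the reactant and the product, each at its lowest located minimum at ωB97M-V/def2-TZVP//B3LYP-D3(BJ)/def2-SVP in the gas phase for the 4-fluorophenyl member, 4.2 kcal/mol, and that for the 2-pyridyl member, 3.4 kcal/mol, are about the same. A further pair of barriers comes from the method that supplied the geometries: the barrier in electronic energy above the reactant at its lowest located minimum at B3LYP-D3(BJ)/def2-SVP in the gas phase for the 4-fluorophenyl member, 47.9 kcal/mol, is higher than that for the 2-pyridyl member, 44.3 kcal/mol.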